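The groups at the reacting atoms can be read off the drawing `C[C:5](c1ccccc1)=[N+:7]=[N-:2].c1coc([C:4]#[CH:8])n1>>C[C@:5]1(c2ccccc2)[N:7]=[N:2][CH:8]=[C:4]1c1ncco1`. As drawn, from left to right, this step is a 1,3-dipolar cycloaddition of a diazo compound to an alkyne. C5 of the diazo compound `C[C:5](=[N+:7]=[N-:2])c1ccccc1` bears a methyl group and a phenyl group and carries no hydrogen. Next to it stands N7, with a positive formal charge, and at the end of the chain stands N2, with a negative formal charge. The alkyne `[CH:8]#[C:4]c1ncco1` is terminal: C8 bears a hydrogen, and C4 bears an oxazole ring, attached through the ring carbon that lies between the ring oxygen and the ring nitrogen. Two bonds form: C5-C4 joins the carbon end of the diazo chain to the carbon bearing the oxazole ring, and N2-C8 joins the nitrogen end of the chain to the carbon bearing the hydrogen. C5-N7 drops to a single bond, and the triple bond C4-C8 becomes a double bond. The formal charges on N7 and N2 are gone in the product `C[C@:5]1(c2ccccc2)[N:7]=[N:2][CH:8]=[C:4]1c1ncco1`, a neutral five-membered ring made of C5, N7, N2, C8 and C4. In that ring C5 holds four different substituents, namely the methyl group, the phenyl group, N7 and C4, and the drawing gives it one configuration. The level is B3LYP-D3(BJ)/def2-SVP throughout, and the kind of energy is electronic; as its zero a barrier has the separated molecules; a solvent model enters by single points alone, on the geometries optimised in the gas phase. For this step a barrier of 6.3 kcal/mol in the gas phase stands beside one of 8.0 kcal/mol in a conductor-like polarizable continuum model of toluene: the change of medium shifts the barrier by +1.7 kcal/mol. In the class as counted, 739 steps, a median shift of +1.0 kcal/mol is found, and a span of +0.1 kcal/mol to +1.7 kcal/mol for eight of ten; this step is one of the counted; it lies at the upper edge of that span. Should a further step of the class come up, the class's rule gives that step's barrier in the conductor-like model of toluene as the one in the gas phase plus 1.0 kcal/mol; the margin on that is 0.9 kcal/mol (so far does the span reach from its median); such a margin leaves the continuum model's own error aside; with 0.9 kcal/mol of margin on 1.0 kcal/mol, eight cases of ten share the sign of the shift, while its size runs from +0.1 kcal/mol to +1.7 kcal/mol: which way is settled, how far is not. Carried out on this step, the rule gives 6.3 kcal/mol plus 1.0 kcal/mol, that is 7.3 kcal/mol; the barrier computed in the conductor-like model of toluene is 8.0 kcal/mol; the two lie 0.7 kcal/mol apart, inside the margin; without the 1.0 kcal/mol of the rule the gap is 1.7 kcal/mol.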